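Question: what does "the barrier" mean for the addition of `[O:5]=[CH:1]C(F)(F)F` to `C/[CH:2]=[CH:7]/[CH:6]=[CH:9]/OC` that gives `CO[C@H]1C=C[C@@H](C)[C@@H](C(F)(F)F)O1`, and how high is it in each way of quoting it?

Begin with the groups as drawn. C9, one end of the four-carbon chain, bears a methoxy group, and C2, the other end, bears a methyl group. C1 is the carbonyl carbon of the aldehyde, it carries the trifluoromethyl group, and O5 is its oxygen. The new bonds are C2-C1 and C9-O5, and the product holds a six-membered ring. At the endo saddle point the reacting atoms form a ring of six atoms.

The forecaster reasoned that the methoxy group pushes electron density along the chain toward C2. It reasoned that the trifluoromethyl group makes C1 strongly electrophilic. Such a polarised pairing should bring the climb below that of an unactivated cycloaddition. For the reaction energy, the forecaster argued that trading a strong carbonyl pi bond would cost some of the gain. The forecaster thought that the trifluoromethyl group weakens this carbonyl, so a clear release of energy was expected.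

First the convention: unless something else is named, an energy here is an electronic energy at ωB97M-V/def2-TZVP on geometries from B3LYP-D3(BJ)/def2-SVP in the gas phase, and a barrier is counted from the separated molecules. For the saddle point the calculation finds a barrier in electronic energy above the separated molecules at ωB97M-V/def2-TZVP//B3LYP-D3(BJ)/def2-SVP in the gas phase that comes to 10.2 kcal/mol. The blind forecast of 14.0 kcal/mol for the barrier in electronic energy above the separated molecules at ωB97M-V/def2-TZVP//B3LYP-D3(BJ)/def2-SVP in the gas phase came out 3.8 kcal/mol too high. On the energy between the two sides, the blind forecast of -26.0 kcal/mol for the reaction energy in electronic energy between the separate, relaxed molecules of the two sides at ωB97M-V/def2-TZVP//B3LYP-D3(BJ)/def2-SVP in the gas phase came out 9.2 kcal/mol too high.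

Now the kind of energy. With vibrational ground-state energy included there is a barrier in electronic energy with zero-point energy above the separated molecules at ωB97M-V/def2-TZVP//B3LYP-D3(BJ)/def2-SVP in the gas phase that comes to 12.3 kcal/mol. The thermal step gives a barrier in enthalpy above the separated molecules at ωB97M-V/def2-TZVP//B3LYP-D3(BJ)/def2-SVP in the gas phase that comes to 11.3 kcal/mol. The free energy of activation is the difference in free energy between the saddle point and its chosen starting point, with the enthalpy and entropy terms at a stated temperature and standard state. Here it appears as a barrier in free energy (harmonic, 1 atm) above the separated molecules at ωB97M-V/def2-TZVP//B3LYP-D3(BJ)/def2-SVP in the gas phase that comes to 26.3 kcal/mol. The other treatment of the soft vibrations yields a barrier in free energy (low modes after Grimme, 1 atm) above the separated molecules at ωB97M-V/def2-TZVP//B3LYP-D3(BJ)/def2-SVP in the gas phase that comes to 26.8 kcal/mol. Changing the standard state as well leaves a barrier in free energy (low modes after Grimme, 1 M) above the separated molecules at ωB97M-V/def2-TZVP//B3LYP-D3(BJ)/def2-SVP in the gas phase that comes to 24.9 kcal/mol.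

Next the level of theory, on unchanged geometries: the barrier in electronic energy above the separated molecules in the gas phase, always with the saddle point and the minima on both sides as optimised at B3LYP-D3(BJ)/def2-SVP, comes to 4.5 kcal/mol at B3LYP-D3(BJ)/def2-SVP, 9.7 kcal/mol at B3LYP-D3(BJ)/def2-TZVP, 10.4 kcal/mol at M06-2X/def2-TZVP, 12.3 kcal/mol at ωB97X-D/def2-TZVP and 10.2 kcal/mol at ωB97M-V/def2-TZVP. Against the geometry's own level, set against B3LYP-D3(BJ)/def2-SVP, ωB97X-D/def2-TZVP//B3LYP-D3(BJ)/def2-SVP raises the barrier, counted from the separated molecules, by 7.8 kcal/mol, both in electronic energy in the gas phase.

Finally the medium. For acetonitrile, going from the gas phase to the SMD (solvation model based on density) continuum model of acetonitrile at B3LYP-D3(BJ)/def2-SVP, in electronic energy, moves the barrier, counted from the separated molecules, by 0.0 kcal/mol, which counts as about the same. For toluene, going from the gas phase to the SMD (solvation model based on density) continuum model of toluene at B3LYP-D3(BJ)/def2-SVP, in electronic energy, moves the barrier, counted from the separated molecules, by 0.2 kcal/mol, which counts as about the same.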